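`C[CH:9](C)[S:6][S@@:4](c1c(F)c(F)c(F)c(F)c1F)=[O:2]`

In which ring of atoms do the bonds change in this step, and what margin should I keep on the barrier of a further step of its class?

Let us start with that ring. At the saddle point the reacting atoms C9, S6, S4, O2 and H9 form a ring of five atoms, in that order. The whole step is `C[CH:9](C)[S:6][S@@:4](c1c(F)c(F)c(F)c(F)c1F)=[O:2]>>C[C:9](C)=[S:6].Fc1c(F)c(F)c([S:4][OH:2])c(F)c1F`. The step drawn here, read from left to right, is a syn elimination of a thiosulfinate over five centres, giving a thiocarbonyl compound and a sulfenic acid.

Take the reactant on the left, `C[CH:9](C)[S:6][S@:4](=[O:2])c1c(F)c(F)c(F)c(F)c1F`, atom by atom. C9 bears two methyl groups, H9 and S6, and is thus the central carbon of an isopropyl group. S6 has a single bond to C9 and a single bond to S4. S4 is the stereocentre of the molecule: besides S6, it bears O2, drawn with a double bond, and a benzene ring whose five remaining positions each carry a fluorine atom.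

Now the changes. H9-C9 breaks and S6-S4 breaks, and the reactant comes apart into two molecules. One of them is `C[C:9](C)=[S:6]`: here C9-S6 rises to a double bond, C9 bears its two methyl groups and no hydrogen, and S6 has no other partner. The other is `[OH:2][S:4]c1c(F)c(F)c(F)c(F)c1F`: here H9-O2 forms and S4-O2 drops to a single bond. S4 now bears O2 and the fluorinated ring and is no longer drawn as a stereocentre, and O2 bears the former H9.

In this class one molecule passes through the saddle point; its barriers here are measured from the reactant at its lowest located minimum, at B3LYP-D3(BJ)/def2-SVP, on that level's own geometries and harmonic frequencies, the gas ideal at 1 atm, 298.15 K. A free energy of activation holds more than the electronic barrier: the changes in zero-point energy and thermal enthalpy, and the entropy change times minus the temperature. For this step the calculation gives 15.3 kcal/mol in electronic energy and 12.1 kcal/mol in free energy: its correction is -3.2 kcal/mol. Four in five corrections among 96 counted steps of this class fall between -4.1 kcal/mol and -2.8 kcal/mol; the median is -3.2 kcal/mol; the step told here lies inside that range. With only the electronic barrier of a further step in hand: take off 3.2 kcal/mol, keep 0.9 kcal/mol as margin; at least four of five counted steps lay inside. On this step the rule predicts 12.1 kcal/mol, the calculation finds 12.1 kcal/mol, 0.0 kcal/mol away, inside the margin. The def2-SVP basis is too small for the bonds of oxidised sulfur. B3LYP-D3(BJ)/def2-SVP puts this step's electronic barrier too low: on the same geometries ωB97M-V/def2-TZVP gives 27.1 kcal/mol.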